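How much of the new carbon-carbon bond exists at the saddle point of this ring closure, and what does reaching that point cost? The step is drawn as `CC(=O)OC[C:1](=[CH2:5])[CH-:2][N+:6](C)=[CH2:3]>>CC(=O)OC[C:1]1=[CH:2][N:6](C)[CH2:3][CH2:5]1`.

The step drawn here, read from left to right, is a 1,5-electrocyclisation of a C-vinyl azomethine ylide.

In the open form, C2 bears the formal negative charge and N6 the formal positive charge. N6 also carries a methyl group and stands doubly bonded to the methylene end C3. On the other side of C2 lies C1, doubly bonded to the methylene end C5 and carrying a methylene arm that ends in the acetate ester. C3 and C5 are the two termini of this chain, so a bond between them closes a ring. C3-C5 is the one new bond. In the same step, C2-C1 rises to a double bond, while N6-C3 and C1-C5 each drop to a single bond. The product holds a five-membered ring with one nitrogen, and the ester arm stays outside that ring.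

Are the two carbons that meet oppositely charged, and how far has each bond travelled at the saddle point? The bond orders are of Wiberg's kind, in the IAO basis and the charges are IAO charges, at B3LYP-D3(BJ)/def2-SVP. The open form has a charge of -0.33 e on C3 at the reactant end of the path and a charge of -0.36 e on C5. The corresponding values on the way to closure are a charge of -0.28 e on C3 at the transition state and a charge of -0.34 e on C5.

The optimised geometry has C3-C5 measuring 2.47 Å and C3-C5 measuring 1.54 Å at the product end of the path. The saddle point carries a C3-C5 bond order of 0.44 at the transition state, and C3-C5 stands at 33% of its change in bond order. The same structure has a C2-C1 bond order of 1.44, an N6-C3 bond order of 1.29 and a C1-C5 bond order of 1.43. The transition state is early.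

Does anything interrupt the passage from open chain to ring? The path runs in one stage.

What remains is the cost. Energies are given in free energy (harmonic, 1 atm) at ωB97M-V/def2-TZVP//B3LYP-D3(BJ)/def2-SVP in the gas phase, unless something else is named, and a barrier is counted from the minimum at the reactant end of the path. The ring closure faces a barrier in free energy (harmonic, 1 atm) above the minimum at the reactant end of the path at ωB97M-V/def2-TZVP//B3LYP-D3(BJ)/def2-SVP in the gas phase that comes to 9.0 kcal/mol. For the step as a whole, the calculation gives a reaction energy in free energy (harmonic, 1 atm) between the minima at the two ends of the path at ωB97M-V/def2-TZVP//B3LYP-D3(BJ)/def2-SVP in the gas phase that comes to -42.4 kcal/mol.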